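`N#CC/[CH:6]=[S+:9]/[O-:3].CC(C)(C)[C:8]#[CH:1]`

Two bonds have to be made, C6-C8 and O3-C1; in the same step C6-S9 drops to a single bond and C8-C1 goes from a triple to a double bond, and no atom or group leaves either molecule.

The first molecule is `N#CC/[CH:6]=[S+:9]/[O-:3]`. Its carbon C6 carries one hydrogen and a cyanomethyl group and is double-bonded to sulfur S9, and S9 carries oxygen O3. The molecule is drawn with a formal plus charge on S9 and a formal minus charge on O3, and the cyanomethyl group stands trans to O3 across the carbon-sulfur double bond. The three atoms form a chain of carbon, sulfur and oxygen, with C6 and O3 as its two ends. The cyano group is one methylene away from C6, and no bond of that group changes as drawn.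

The second molecule is tert-butylacetylene, `CC(C)(C)[C:8]#[CH:1]`. The two ends of its triple bond differ: C8 carries the tert-butyl group, and C1 carries one hydrogen.

The product is `CC(C)(C)[C:8]1=[CH:1][O:3][S:9][C@@H:6]1CC#N`, with a five-membered ring that runs from C6 to S9, O3, C1 and C8 and back to C6. The formal charges of the first molecule are gone. The tert-butyl group stays on C8, which is now a ring carbon next to C6. The hydrogen stays on C1, which now has the ring oxygen O3 as a neighbour. C6 keeps its hydrogen and its cyanomethyl group, has S9 and C8 as its ring neighbours, and is drawn as a stereocentre. The cyanomethyl group therefore hangs from the ring carbon next to the one bearing the tert-butyl group.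

As drawn, this reaction is a 1,3-dipolar cycloaddition of a sulfine (a thiocarbonyl oxide) to an alkyne; a card of that class is counted over 49 such reactions that we have computed ourselves, each with a path that joins its two ends; all of them are computed here along the path that bonds the substituted carbon of the alkyne to the carbon end of the dipole, and vary in the group trans to the oxygen on the thiocarbonyl S-oxide's hydrogen-bearing carbon and in the group on the triple bond. A barrier counts from the separated molecules; all energies are electronic, at ωB97M-V/def2-TZVP//B3LYP-D3(BJ)/def2-SVP in the gas phase. On the card the middle eight tenths of the barriers run from 14.8 kcal/mol to 23.4 kcal/mol, around a median of 16.8 kcal/mol. The card's test on itself: each member is left out in turn and given the median of the others; the mean absolute error is 2.6 kcal/mol, and 53% of the estimates lie within two kcal/mol. Made without this reaction, the estimate is 16.8 kcal/mol. Computed for this reaction itself, the barrier is 24.6 kcal/mol. This barrier lies over the upper end of the span in which eight of ten of the card's barriers lie. The estimate missed by 7.8 kcal/mol, too low; that is larger than the card's mean error of 2.6 kcal/mol. At the saddle point, for C6-C8 the card's middle eight tenths run from 2.29 Å to 2.43 Å, the card's estimate is 2.35 Å, the calculated length 2.36 Å; for O3-C1 the card's middle eight tenths run from 1.92 Å to 2.09 Å, the card's estimate is 2.02 Å, the calculated length 2.05 Å. By how far its bonds have changed, this is an early transition state.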